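Here is my reaction, `O=[S:6]1(=O)[CH2:3][CH:1]=[C:9](c2ncco2)[C@@H:4]1c1ccccc1>>O=[S:6]=O.c1ccc(/[CH:4]=[C:9](/c2ncco2)[CH:1]=[CH2:3])cc1`: which bonds change in it, and how high is the barrier?

Take the reactant ring atom by atom. It has five members: S6, C3, C1, C9 and C4. S6 is a sulfone sulfur with two oxygens doubly bonded to it, and its two ring neighbours are C3 and C4. C3 is a plain methylene that carries only hydrogens. C4 carries one hydrogen and the phenyl group, and it is a stereocentre as drawn. Next to C4 stands C9, which bears the oxazole ring through that ring's carbon between nitrogen and oxygen. C1 carries one hydrogen, and the ring's one carbon-carbon double bond joins C1 to C9.

Now read the right-hand side. S6 stands alone with its two oxygens as sulfur dioxide, so it has no bond to carbon left: C3-S6 breaks and C4-S6 breaks. The four carbons stay linked as an open chain, running from C3 through C1 and C9 to C4. C3-C1 rises to a double bond, C9-C4 rises to a double bond, and C1-C9 drops to a single bond. The product is a diene with a terminal methylene at C3, the oxazole ring on C9 and the phenyl group on C4. The stereocentre at C4 is gone. One molecule goes in and two come out, and no new link between atoms appears: the three carbon-carbon links stay in place and only their orders change. The phenyl and oxazole rings carry no changed bond.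

So two bonds to sulfur break and one chain of carbons rearranges its double bonds. How high is the barrier for this change?

No structure was relaxed in a solvent: each number there rests on single points at the gas-phase geometries and is set against the gas phase; energies are electronic, at B3LYP-D3(BJ)/def2-SVP, the barrier counted from the minimum at the reactant end of the path; 0.5 kcal/mol or less counts as about the same. The calculation finds a barrier of 19.1 kcal/mol in the gas phase for this step. For acetonitrile, the conductor-like model raises the barrier by 2.8 kcal/mol; SMD raises it by 2.9 kcal/mol. For toluene, the conductor-like model raises the barrier by 1.6 kcal/mol; SMD raises it by 1.3 kcal/mol. In the conductor-like model the barrier comes out 1.2 kcal/mol higher in acetonitrile than in toluene. Charges are IAO charges. The labelled atoms are S6, C3, C1, C9 and C4 as drawn: C3-S6 and C4-S6 break, C3-C1 and C9-C4 rise to double bonds, and C1-C9 drops to a single bond. Signs aside, the labelled atoms bear 0.61 e less charge at the transition state than at the reactant end of the path. Take 100 steps computed alike whose labelled atoms bear over 0.10 e less charge, signs aside, at the transition state: acetonitrile in the conductor-like model lowers the barrier in 31 of them, leaves it about the same in 38 and raises it in 31; this step is among the 31 with the higher barrier; in SMD acetonitrile raises this step's barrier. This step's gas-phase barrier is better taken from ωB97M-V/def2-TZVP, which on the same geometries gives 34.0 kcal/mol.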